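How high is the barrier of the step `C/[C:9]([CH3:5])=[CH:7]/[CH:2]=[N:1]/C(F)(F)F>>C[C:9](=[CH2:5])/[CH:7]=[CH:2]\[NH:1]C(F)(F)F`, and what does its transition state look like?

The forecaster pictured a cyclic transition state in which H5 would pass from C5 to N1 across the conjugated chain. The step drawn here, read from left to right, is a [1,5] sigmatropic shift of hydrogen from a methyl group, cis to the imine carbon and facing the lone pair of nitrogen, to the nitrogen of a 1-azadiene, giving a dienamine. The drawn structures fix the bookkeeping. In the reactant, C9 carries two methyl groups, one of them C5, and C9 is double-bonded to C7. C2 is double-bonded to N1, which bears the trifluoromethyl group. H5-C5 breaks and H5-N1 forms. C5-C9 and C7-C2 each rise to a double bond, while C9-C7 and C2-N1 each drop to a single bond. The product therefore has a methylene end at C5 and a hydrogen on N1.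

The forecaster took all-carbon dienes as its point of comparison. It reasoned that H5 would have to be partly detached from what it mistook for an unactivated methyl carbon (C5 is in fact allylic) while the pi system reorganised, and that this would make up the basic cost of the step. Nitrogen as the receiving atom was expected to lower the barrier, because a nitrogen-hydrogen bond should be somewhat stronger than a bond from hydrogen to an alkene carbon. The trifluoromethyl group was expected to work the other way, because it should pull electron density from nitrogen and leave a poorer hydrogen acceptor. The forecaster also expected the dienamine to lie above the conjugated imine, and that too should count against the step. Its barrier would come from balancing these three influences. For a mildly endothermic step with a cyclic, concerted transition state, the forecaster expected H5 to sit roughly midway between C5 and N1. It guessed a length for each of the two bonds to H5, with the bond to carbon the longer one. It concluded that the transition state should be central.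

Now the calculation, beginning with the energy. Energies are given in enthalpy at ωB97M-V/def2-TZVP//B3LYP-D3(BJ)/def2-SVP in the gas phase, unless something else is named, and a barrier is counted from the minimum at the reactant end of the path. For the height of the climb, on the geometries optimised at B3LYP-D3(BJ)/def2-SVP, the saddle point's and those of the minima on both sides, the barrier in enthalpy above the minimum at the reactant end of the path in the gas phase comes to 23.2 kcal/mol at B3LYP-D3(BJ)/def2-SVP, 27.4 kcal/mol at B3LYP/6-31G(d), 24.7 kcal/mol at B3LYP-D3(BJ)/def2-TZVP, 24.3 kcal/mol at ωB97X-D/def2-SVP and 26.5 kcal/mol at ωB97M-V/def2-TZVP. The blind forecast of 34.0 kcal/mol for the barrier in enthalpy above the minimum at the reactant end of the path at ωB97M-V/def2-TZVP//B3LYP-D3(BJ)/def2-SVP in the gas phase lies 7.5 kcal/mol over the calculated value. On the course of the reaction, the path runs in one stage.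

Next come the two bonds to the migrating hydrogen. The methyl carbon starts with H5-C5 at 1.10 Å at the reactant end of the path. The saddle point has H5-C5 at 1.40 Å at the transition state; the forecast of 1.40 Å for H5-C5 is exactly the calculated value and counts as a hit. On the nitrogen side, the product carries H5-N1 at 1.02 Å at the product end of the path. The saddle point has H5-N1 at 1.32 Å at the transition state; the forecast of 1.35 Å for H5-N1 is 0.03 Å longer than the calculated value and counts as a hit.

The remaining question is the look of the transition state, which calls for bond orders. By bond order is meant the Wiberg bond order in the IAO basis, by charge the IAO charge, at B3LYP-D3(BJ)/def2-SVP. The saddle point has an H5-N1 bond order of 0.44 at the transition state and an H5-C5 bond order of 0.43. Along the chain, the same structure shows a C5-C9 bond order of 1.37 and a C7-C2 bond order of 1.43. Its other two chain bonds stand at a C9-C7 bond order of 1.38 and a C2-N1 bond order of 1.41. For the progress of the bonds to H5, H5-N1 has covered 50% of the way to its product bond order, and H5-C5 has covered 55% of the way to its product bond order. On average the two forming and breaking bonds stand at 53% of their change in bond order. H5-C5 and H5-N1 are about equally far along at the transition state. The calculation also assigns this structure a synchronicity of 0.96 at the transition state. The blind forecast that the transition state would be central holds: this is a central transition state.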